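Notes to self on one ring opening. The reactant is `O=[C:4]1[CH:9]=[C:6](F)[C@H:3]1Cl`, a cyclobutenone with a ring of four carbons. C4 is the carbonyl carbon, and its two ring neighbours are C9 and C3. C9 bears one hydrogen and is doubly bonded to C6. C6 carries the fluorine. C3 carries the chlorine and one hydrogen, and it closes the ring through single bonds to C4 and C6. So the fluorine sits on an alkene carbon, the chlorine sits on the saturated ring carbon, and these two carbons are direct neighbours. C3 is also the stereocentre of the reactant as drawn.

The whole reaction as drawn is `O=[C:4]1[CH:9]=[C:6](F)[C@H:3]1Cl>>O=[C:4]=[CH:9]/[C:6](F)=[CH:3]\Cl`.

Now read the two sides against each other. The product has no ring: its carbons form an open chain running C4, C9, C6, C3. The oxygen stays on C4, and C4 carries two double bonds, one to that oxygen and one to C9, so the product is a ketene. Its far end is a fluorine- and chlorine-bearing alkene.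

Bond by bond, C4-C3 breaks, and this opens the ring. C4-C9 rises to a double bond. C6-C3 rises to a double bond. C9-C6 drops to a single bond. Counting double bonds gives two in the reactant, the carbonyl and the ring alkene, and three in the product. The ring bond is what pays for the extra one.

Every substituent stays where it was: the fluorine on C6, the chlorine on C3, one hydrogen each on C9 and C3. The stereocentre is gone, as C3 is a double-bond carbon in the product. The C6-C3 double bond has a defined geometry as drawn, with the chlorine on the same side as C9 and the fluorine on the opposite side.

No structure was relaxed in a solvent: each number there rests on single points at the gas-phase geometries and is set against the gas phase; energies are electronic, at B3LYP-D3(BJ)/def2-SVP, the barrier counted from the minimum at the reactant end of the path; 0.5 kcal/mol or less counts as about the same.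

The ring opening comes out of the calculation with a barrier of 27.4 kcal/mol in the gas phase.

In acetonitrile the conductor-like model raises the barrier by 2.0 kcal/mol and SMD raises it by 2.6 kcal/mol.

In toluene the conductor-like model raises the barrier by 1.1 kcal/mol and SMD raises it by 1.7 kcal/mol.

Of the two solvents in the conductor-like model, acetonitrile gives the higher barrier, by 0.9 kcal/mol.

By charge is meant the IAO charge.

The labelled atoms are the ring carbons of the reactant as drawn, C3, C4, C6 and C9: C4-C3 breaks, C4-C9 and C6-C3 each rise to a double bond, and C9-C6 drops to a single bond.

At the transition state the labelled atoms bear 0.25 e more charge, signs aside, than at the reactant end of the path.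

Take 100 steps computed alike whose labelled atoms bear over 0.10 e more charge, signs aside, at the transition state: acetonitrile in the conductor-like model lowers the barrier in 64 of them, leaves it about the same in 20 and raises it in 16; this step is among the 16 with the higher barrier; in SMD acetonitrile raises this step's barrier.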